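I begin where the forecaster began, with the structures: `Cc1cc(C)c(Oc2c[c:5]([Cl:1])nc(c2)Nc2ccc(cc2)C#N)c(c1)C.c1c(F)cc[c:2](c1)[O-:4]>>c1c(cc[c:2](c1)[O:4][c:5]1nc(Nc2ccc(cc2)C#N)cc(c1)Oc1c(C)cc(C)cc1C)F.[Cl-:1]`. In kind, the step is an attack of an anionic nucleophile at an aromatic carbon that bears a halogen.

The first thing the forecaster thought was that the ring nitrogen next to C5 should help by taking up negative charge. The forecaster reasoned that the aryloxy group and the anilino nitrogen would donate electrons into the ring and make it less electrophilic. The cyano group should partly offset the anilino donation. The forecaster judged the phenoxide a delocalized and rather weak nucleophile. That should leave the new bond largely made at the saddle point, with the ring carrying most of the charge.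

Next comes the energy question. The forecaster pictured the reactants as an ion bound to a large polarizable molecule. It reasoned that the acidic anilino hydrogen could bind the phenoxide strongly. The forecaster assumed that some of that binding must be given up to reach C5, and that this would raise the barrier. Against this, chloride should be a much more stable anion than phenoxide, so the forecaster expected a downhill step.

The lengths come last in this reasoning. For C5-O4 the forecaster expected a bond well shortened but longer than a finished aryl ether bond. The forecaster expected C5-Cl1 to stretch beyond its normal length, because chloride should depart late in a ring that accepts charge.

Now I turn to the numbers. I fix the setting for every energy: gas-phase electronic energy is meant, measured from the complex of the two partners. OrbMol v2 (a neural network potential) produced both energies and geometries.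

How high is the climb? The calculation gives a barrier of 14.9 kcal/mol. The blind guess of 21.0 kcal/mol for the barrier was 6.1 kcal/mol too high. For the whole step I note a reaction energy of -27.0 kcal/mol from start to end of the path, with the products together as one complex. The barrier starts from a single conformer and arrangement of the partners, and a lower one may exist.

Now the bonds. Bond orders (Wiberg) and charges were taken from GFN2-xTB. I set the new bond and the old one side by side: a C5-O4 bond order of 0.46 in the transition state and a C5-Cl1 bond order of 0.88. I add the bond from O4 to its ring carbon: a C2-O4 bond order of 1.19.

Then the lengths. C5-O4 forms. For the finished bond I note C5-O4 at 1.36 Å at the path's product end. The transition state has C5-O4 at 1.80 Å at the saddle. The guess of 1.82 Å for C5-O4 ended up 0.02 Å too long.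

C5-Cl1 breaks. I write down C5-Cl1 at 1.74 Å at the path's start. The saddle point has C5-Cl1 of length 1.80 Å at the saddle. The guess of 2.12 Å for C5-Cl1 was 0.32 Å too long. The potential imitates ωB97M-V with def2-TZVPD. The energy of the saddle point was lowered by three tenths of a kcal/mol, to agree with DFT on related steps.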